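The two molecules as drawn already name the atoms that matter. The azide `C[N:6]=[N+:9]=[N-:2]` is a chain of three nitrogens: N6 bears the methyl group, N9 stands in the middle with the formal positive charge, and N2 is the bare end with the formal negative charge. The alkyne `Clc1cccc(C[C:8]#[CH:5])c1` has its triple bond between C8 and C5. C5 bears only its hydrogen, and C8 bears a methylene group that links the triple bond to a chlorophenyl ring. The chlorine sits on that ring, away from the reacting atoms. Each reactant has one end with a substituent and one end without. The same kind of bond forms at both ends, a nitrogen to a carbon each time, and the fork is a matter of orientation alone.

One pairing, the substituted carbon at substituted nitrogen path, forms N6-C8 and N2-C5: `C[N:6]=[N+:9]=[N-:2].Clc1cccc(C[C:8]#[CH:5])c1>>C[n:6]1[n:9][n:2][cH:5][c:8]1Cc1cccc(Cl)c1`. The other, the substituted carbon at terminal nitrogen path, forms N6-C5 and N2-C8: `C[N:6]=[N+:9]=[N-:2].Clc1cccc(C[C:8]#[CH:5])c1>>C[n:6]1[n:9][n:2][c:8](Cc2cccc(Cl)c2)[cH:5]1`. Every atom of the two reactants stays in the product, and N9 ends up in the ring between N6 and N2. Both products are five-membered rings built from the three nitrogens and the two alkyne carbons. In `C[n:6]1[n:9][n:2][cH:5][c:8]1Cc1cccc(Cl)c1` the methyl group on N6 and the methylene group on C8 stand on neighbouring ring atoms. In `C[n:6]1[cH:5][c:8](Cc2cccc(Cl)c2)[n:2][n:9]1` C5 with its hydrogen lies between N6 and C8, and the two groups stand apart.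

The forecaster reasoned that the methylene group would insulate the chlorophenyl ring from the triple bond. It reasoned that the alkyl substituent should polarise the triple bond only slightly. The forecaster expected that the terminal nitrogen N2 would have a mild preference for the terminal carbon C5. That bias should help the substituted carbon at substituted nitrogen path. The forecaster expected that the same path would also carry a small penalty for the methyl group next to the substituent on C8. The forecaster judged that these two effects would pull in opposite directions and roughly cancel. The forecaster thought that the two barriers would come out the same, and that any gap between them would be small.

Here the level is ωB97M-V/def2-TZVP//B3LYP-D3(BJ)/def2-SVP in the gas phase, energies are told in electronic energy and a barrier is measured from the separated molecules, save where something else is named. Concerning the two barriers, the blind forecast that the two barriers would come out about the same does not hold: the barrier in electronic energy above the separated molecules at ωB97M-V/def2-TZVP//B3LYP-D3(BJ)/def2-SVP in the gas phase on the substituted carbon at substituted nitrogen path, 18.0 kcal/mol, is lower than that on the substituted carbon at terminal nitrogen path, 19.8 kcal/mol. The blind forecast of 0.6 kcal/mol for the gap between the two barriers in electronic energy above the separated molecules at ωB97M-V/def2-TZVP//B3LYP-D3(BJ)/def2-SVP in the gas phase came out 1.2 kcal/mol too small.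

The substituted carbon at substituted nitrogen path is favoured over the substituted carbon at terminal nitrogen path, of the paths computed. In numbers, the barrier in electronic energy above the separated molecules at ωB97M-V/def2-TZVP//B3LYP-D3(BJ)/def2-SVP in the gas phase of the substituted carbon at substituted nitrogen path lies 1.8 kcal/mol below that of the substituted carbon at terminal nitrogen path.

The next question is how the two transition states are built. Each has the reacting atoms in a ring of five atoms, N6, N9, N2, C5 and C8, and the two paths differ in which nitrogen faces which carbon. How far have the new bonds come on each path? The bond orders are of Wiberg's kind, in the IAO basis, at B3LYP-D3(BJ)/def2-SVP.

N6-C8 and N2-C5 are the ring-closing pair on one path: N6-C8 has made 21% of its change in bond order at the transition state of the substituted carbon at substituted nitrogen path, and N2-C5 has made 24% of its change in bond order. N2-C5 and N6-C8 are about equally far along at the transition state of the substituted carbon at substituted nitrogen path, with a synchronicity of 0.92 at the transition state of the substituted carbon at substituted nitrogen path.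

N6-C5 and N2-C8 are the ring-closing pair on the other path: N6-C5 has made 23% of its change in bond order at the transition state of the substituted carbon at terminal nitrogen path, and N2-C8 has made 21% of its change in bond order. At the transition state of the substituted carbon at terminal nitrogen path, N6-C5 and N2-C8 are about equally far along, with a synchronicity of 0.97 at the transition state of the substituted carbon at terminal nitrogen path.

Set side by side, the mean share of their change in bond order that the two forming bonds have made at the transition state of the substituted carbon at terminal nitrogen path, 22%, and that at the transition state of the substituted carbon at substituted nitrogen path, 22%, are about the same. As for the place of the saddle points along the two paths, the transition state is early in both paths.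

The two products remain to be compared: the reaction energy in electronic energy between the separate, relaxed molecules of the two sides at ωB97M-V/def2-TZVP//B3LYP-D3(BJ)/def2-SVP in the gas phase on the substituted carbon at terminal nitrogen path, -76.1 kcal/mol, and that on the substituted carbon at substituted nitrogen path, -76.7 kcal/mol, are about the same. For a second reading of the two barriers, the barrier in electronic energy above the separated molecules at B3LYP-D3(BJ)/def2-SVP in the gas phase on the substituted carbon at terminal nitrogen path, 14.2 kcal/mol, is higher than that on the substituted carbon at substituted nitrogen path, 11.9 kcal/mol.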